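An isocyano group stands on one carbon of a benzene ring, and a furan ring stands on the ring carbon meta to it: `c1cc(-c2ccoc2)c[c:9]([N+:1]#[C-:3])c1>>c1cc(-c2ccoc2)c[c:9]([C:3]#[N:1])c1`. The step drawn here, read from left to right, is a rearrangement of an isocyanide to a nitrile.

The benzene ring of the reactant is six-membered and carries these two substituents; its other four ring carbons each bear a hydrogen atom. The ring carbon C9 bears the isocyano group through the nitrogen atom N1, and the bond C9-N1 is the sole link between that group and the ring. N1 carries a formal positive charge and is triply bonded to the terminal carbon C3, which carries a formal negative charge and bears no further substituent. Each of the two ring carbons next to C9 bears a hydrogen atom, and one of them lies between C9 and the ring carbon that bears the furan ring. The furan ring is five-membered and holds one oxygen atom. It is attached through a carbon atom that has no bond to that oxygen, and its three other carbon atoms each bear a hydrogen atom. The reactant holds eleven carbon atoms, one nitrogen atom, one oxygen atom and seven hydrogen atoms. The product holds the same atoms, so the two molecules are isomers.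

Two bonds change in the step as drawn: C9-N1 breaks and C9-C3 forms. The triple bond between N1 and C3 is drawn on both sides of the arrow, and the furan ring and its link to the benzene ring are drawn unchanged. In the product, C9 bears a cyano group through the new bond to C3, C3 bears C9 and N1, and N1 is the terminal atom; neither C3 nor N1 carries a formal charge.

Counted from the reactant at its lowest located minimum; in this class one molecule passes through the saddle point; all at B3LYP-D3(BJ)/def2-SVP, geometries and harmonic frequencies too, as an ideal gas at 298.15 K and 1 atm. A Gibbs free energy of activation adds to the electronic barrier the changes in zero-point energy, thermal enthalpy and, times minus the temperature, entropy. 42.2 kcal/mol in electronic energy, 40.7 kcal/mol in free energy: a correction of -1.5 kcal/mol. 192 reactions counted for the class: a median correction of -1.5 kcal/mol, four in five between -1.9 kcal/mol and -1.3 kcal/mol; here it lies inside that range. A margin of 0.4 kcal/mol around the electronic barrier less 1.5 kcal/mol took in at least four in five of these reactions: keep it for a further reaction. 42.2 kcal/mol less 1.5 kcal/mol leaves 40.7 kcal/mol; computed: 40.7 kcal/mol; the gap, 0.0 kcal/mol, lies inside the margin.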